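`CC[C@:5]1(C)[CH:7]=[CH:4][CH2:1]1`

A methyl group and an ethyl group sit on C5 of the ring in `CC[C@:5]1(C)[CH:7]=[CH:4][CH2:1]1`, and C5 bears no hydrogen. Next to C5 stand C1, a methylene carbon with two hydrogens and no other group, and C7, which bears one hydrogen. C4, bonded to C7 and to C1, also bears one hydrogen. All four ring atoms are carbon, and the double bond of the ring joins C7 to C4. The whole change as drawn is `CC[C@:5]1(C)[CH:7]=[CH:4][CH2:1]1>>CC/[C:5](C)=[CH:7]\[CH:4]=[CH2:1]`. As drawn, from left to right, this step is an electrocyclic ring opening of a cyclobutene. The bond that breaks is C5-C1, the ring bond between the carbon with both alkyl groups and the methylene carbon. It is a single bond on the left and is gone on the right, which leaves an open chain of four carbons running C5, C7, C4, C1. No bond forms between atoms that were apart in the reactant. Three further bonds change in the same step. C5-C7 rises to a double bond. C4-C1 rises to a double bond. C7-C4 drops to a single bond. The one double bond of the ring thus gives way to two double bonds, one on each side of C7-C4, and the product `CC/[C:5](C)=[CH:7]\[CH:4]=[CH2:1]` is a conjugated diene with a methylene end at C1. No bond to hydrogen changes, and the two structures are isomers. The methyl and ethyl groups keep their bonds to C5 on both sides of the arrow, so both stand on one end of the diene. C5 is drawn with four different neighbours in the reactant: the methyl group, the ethyl group, C7 and C1. In the product it is a doubly bonded carbon with three neighbours, and the drawn structure fixes the geometry at C5-C7: the ethyl group stands on the same side of that bond as C4, the methyl group on the opposite side. Energies are electronic, at B3LYP-D3(BJ)/def2-SVP in the gas phase, counted from the minimum at the reactant end of the path; how far a bond has come means the share made of its change in Wiberg bond order between the path's two ends. The step has a barrier of 35.4 kcal/mol and a reaction energy of -10.7 kcal/mol. The saddle point has C5-C1 at 2.20 Å (bond order 0.56). The 210 steps of its class, computed alike, have a median of 45% for how far the breaking bond has come at the saddle point, and eight of ten lie between 41% and 49%; here it is 46%: this step lies inside that span. Up to a reaction energy of -9.5 kcal/mol, their median, these steps make up the more downhill half, with saddle points at a median of 46%; the other half at 43%: 3 points apart, the more downhill half the further along, but step by step no tie bears it out (a correlation of +0.08 between reaction energy and progress): in this class the two halves do not part clearly; this step is of the more downhill half. Beside two other classes computed alike, from the most downhill on, each with its median reaction energy and the median of how far the bonds have come at its saddle points: 120 steps of the kind a 1,3-dipolar cycloaddition of an azomethine imine to an alkene: -37.5 kcal/mol, 31%; 195 steps of the kind a rearrangement of an isocyanide to a nitrile: -19.3 kcal/mol, 61%; this step's own class, 210 steps: -9.5 kcal/mol, 45%. On a next step of this step's class allow for 4 points to either side of the class's median: eight of ten or more of its steps lie within that.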